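In `[CH:6]#[CH:2].c1ccc2c(c1)O[B:7]([Cl:8])O2>>c1ccc2c(c1)O[B:7](/[CH:6]=[CH:2]\[Cl:8])O2`, C6-B7 and C2-Cl8 have to form and B7-Cl8 has to break: what kind of step is this, and what barrier do I allow for a next one like it?

As drawn, from left to right, this step is a haloboration of an alkyne, boron and the halogen adding to one side over four centres.

Take the two molecules one at a time. In `[CH:6]#[CH:2]`, which is ethyne, C6 and C2 share a triple bond, and each of these carbons bears one hydrogen and nothing else. Its partner `[Cl:8][B:7]1Oc2ccccc2O1` has a boron atom, B7, bonded to three atoms: Cl8 and two oxygens. These two oxygens stand on neighbouring carbons of a benzene ring, and with B7 they close a five-membered ring fused to that benzene ring. In the product `[Cl:8]/[CH:2]=[CH:6]\[B:7]1Oc2ccccc2O1`, C6-C2 is a double bond, C6 bears B7 and a hydrogen, C2 bears Cl8 and a hydrogen, and B7 and Cl8 are drawn cis across that double bond.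

Gas phase, electronic energies, barriers from the separated molecules; the geometries come from B3LYP-D3(BJ)/def2-SVP. This step's barrier reads 26.2 kcal/mol at B3LYP-D3(BJ)/def2-SVP and 30.0 kcal/mol at B3LYP-D3(BJ)/def2-TZVP, a move by +3.8 kcal/mol. Computed alike, 87 steps of its class show a median move of +4.1 kcal/mol; between +2.8 kcal/mol and +5.2 kcal/mol fall eight of ten moves: this step lies inside that span. For a next step computed alike expect the barrier at B3LYP-D3(BJ)/def2-TZVP within 1.3 kcal/mol of its barrier at B3LYP-D3(BJ)/def2-SVP plus the class's median: no fewer than eight of ten counted steps lay within the allowance. The bare distance between this step's two barriers is 3.8 kcal/mol; the sum with the median, 30.3 kcal/mol, is 0.3 kcal/mol off, within the allowance. This step is one of the 87 steps counted.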